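Look at the two molecules as drawn before you think of any energy. The azide `N#CC[N:2]=[N+:4]=[N-:3]` carries a methylene group on N2, and that methylene bears a cyano group; N4 sits in the middle and N3 is the free end. The alkene `CO/[CH:5]=[CH:8]\C` has a methoxy group on C5 and a methyl group on C8, both on one side of the double bond. What has to happen? The N2-C8 bond forms, the N3-C5 bond forms, and the product `CO[C@H:5]1[N:3]=[N:4][N:2](CC#N)[C@H:8]1C` is a ring of five atoms.

How high would you put the climb from the drawings alone? The forecaster reasoned that the cyano group pulls electron density from the azide and makes it a better acceptor. It reasoned that the methoxy oxygen makes the alkene a donor, so the pairing should cost less than an unsubstituted one. The forecaster thought that the cis arrangement, the methyl group on C8 and the lost conjugation with the oxygen would take back some of that help. For the reaction energy the forecaster argued that two pi bonds are traded for two sigma bonds, so a strong release of energy was expected.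

Now you need a convention: barriers are counted from the separated molecules; unless something else is named they are given in electronic energy, in the gas phase, at ωB97M-V/def2-TZVP//B3LYP-D3(BJ)/def2-SVP. For this saddle point the calculation gives a barrier in electronic energy above the separated molecules at ωB97M-V/def2-TZVP//B3LYP-D3(BJ)/def2-SVP in the gas phase that comes to 19.7 kcal/mol. On the height of the climb, the blind forecast of 19.0 kcal/mol for the barrier in electronic energy above the separated molecules at ωB97M-V/def2-TZVP//B3LYP-D3(BJ)/def2-SVP in the gas phase was 0.7 kcal/mol too low, which counts as a hit. Across the whole step you find a reaction energy of -34.8 kcal/mol in electronic energy between the separate, relaxed molecules of the two sides at ωB97M-V/def2-TZVP//B3LYP-D3(BJ)/def2-SVP in the gas phase. The blind forecast of -30.0 kcal/mol for the reaction energy in electronic energy between the separate, relaxed molecules of the two sides at ωB97M-V/def2-TZVP//B3LYP-D3(BJ)/def2-SVP in the gas phase was 4.8 kcal/mol too high.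

From where else can you count? The two partners form a complex, and from there the same saddle point shows a barrier in electronic energy above the complex of the two partners at ωB97M-V/def2-TZVP//B3LYP-D3(BJ)/def2-SVP in the gas phase that comes to 27.1 kcal/mol. At the level of the geometry itself, counted from the complex of the two partners the barrier in electronic energy at B3LYP-D3(BJ)/def2-SVP in the gas phase is 9.8 kcal/mol higher than counted from the separated molecules. Keep basis-set superposition in mind: with a double-zeta basis, partners that sit close use each other's basis functions, so the complex and the saddle point both come out a few kcal/mol too low relative to the separated molecules.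

What do other levels make of the same structures? Side by side, on the geometries optimised at B3LYP-D3(BJ)/def2-SVP, the saddle point's and those of the minima on both sides, the barrier in electronic energy above the separated molecules in the gas phase comes to 12.5 kcal/mol at B3LYP-D3(BJ)/def2-SVP, 18.6 kcal/mol at B3LYP/6-31G(d), 16.5 kcal/mol at B3LYP-D3(BJ)/def2-TZVP, 16.4 kcal/mol at PBE0-D3(BJ)/def2-TZVP and 19.7 kcal/mol at ωB97M-V/def2-TZVP. Against the geometry's own level, going from B3LYP-D3(BJ)/def2-SVP to B3LYP-D3(BJ)/def2-TZVP//B3LYP-D3(BJ)/def2-SVP, in electronic energy in the gas phase, raises the barrier, counted from the separated molecules, by 4.0 kcal/mol, and going from B3LYP-D3(BJ)/def2-SVP to B3LYP/6-31G(d)//B3LYP-D3(BJ)/def2-SVP, in electronic energy in the gas phase, raises the barrier, counted from the separated molecules, by 6.1 kcal/mol.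

What does a surrounding medium do? For acetonitrile, going from the gas phase to a conductor-like polarizable continuum model of acetonitrile at B3LYP-D3(BJ)/def2-SVP, in electronic energy, raises the barrier, counted from the separated molecules, by 1.8 kcal/mol, while going from the gas phase to the SMD (solvation model based on density) continuum model of acetonitrile at B3LYP-D3(BJ)/def2-SVP, in electronic energy, moves the barrier, counted from the separated molecules, by 0.5 kcal/mol, which counts as about the same. For toluene, going from the gas phase to a conductor-like polarizable continuum model of toluene at B3LYP-D3(BJ)/def2-SVP, in electronic energy, raises the barrier, counted from the separated molecules, by 1.1 kcal/mol, and going from the gas phase to the SMD (solvation model based on density) continuum model of toluene at B3LYP-D3(BJ)/def2-SVP, in electronic energy, moves the barrier, counted from the separated molecules, by 0.3 kcal/mol, which counts as about the same.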